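The reactant `N#C[C:1]1=[C:4](C#N)[C@@H:7]2[CH2:2][CH2:10][C@H:6]1[CH:11]=[C:3]2c1ccccc1Cl` carries its substituents on three of the eight carbons of its bicyclic frame. C1 and C4, joined by a double bond as drawn, each bear a cyano group. C3, at one end of the second double bond, C11-C3, bears a phenyl ring with a chlorine ortho to the point of attachment, and C11, at the other end of that bond, bears one hydrogen. The two bridgehead carbons, C6 and C7, each bear one hydrogen as well. C7 stands between C4 and C3, so its neighbours in the two unsaturated bridges are a cyano-bearing carbon and the aryl-bearing carbon. C6 stands between C1 and C11, so its neighbours there are a cyano-bearing carbon and a carbon with one hydrogen. C2 and C10 are methylene carbons linked to each other, and they make up the third bridge, with C2 on C7 and C10 on C6.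

Written with labels on both sides, the step is `N#C[C:1]1=[C:4](C#N)[C@@H:7]2[CH2:2][CH2:10][C@H:6]1[CH:11]=[C:3]2c1ccccc1Cl>>N#C[c:1]1[c:4](C#N)[cH:7][c:3](-c2ccccc2Cl)[cH:11][cH:6]1.[CH2:2]=[CH2:10]`. As drawn, from left to right, this step is a retro-Diels-Alder loss of an alkene from a bicyclooctadiene to an arene.

The products are the arene `N#C[c:1]1[cH:6][cH:11][c:3](-c2ccccc2Cl)[cH:7][c:4]1C#N` and ethene `[CH2:2]=[CH2:10]`. Atom by atom, the two sides differ as follows. C7-C2 breaks and C6-C10 breaks, and these two cuts free C2 and C10 from the frame as one molecule, in which C10-C2 rises to a double bond. The two breaking bonds differ as drawn: C7-C2 ends on the bridgehead flanked by the aryl-bearing carbon, and C6-C10 ends on the bridgehead flanked by C11. The remaining carbons, C1, C4, C7, C3, C11 and C6, make up the ring of the arene, in that order around it. C7-C4, C7-C3, C1-C6 and C6-C11, single bonds as drawn in the reactant, gain double-bond character in the arene. C4-C1 and C11-C3, drawn as double bonds in the reactant, are ring bonds of the arene in the product. In that product, cyano groups stand on C1 and C4, the aryl group stands on C3, and C7, C11 and C6 each carry one hydrogen.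

Energies are electronic, at B3LYP-D3(BJ)/def2-SVP in the gas phase, counted from the minimum at the reactant end of the path; how far a bond has come means the share made of its change in Wiberg bond order between the path's two ends. The step has a barrier of 29.7 kcal/mol and a reaction energy of -1.2 kcal/mol. At the saddle point C7-C2 measures 2.10 Å (bond order 0.47) and C6-C10 measures 2.12 Å (bond order 0.46). On the mean the two breaking bonds have come 52% of their way at the saddle point; the 108 steps of its class computed alike show a median of 51%, eight of ten between 49% and 52%: this step lies at the upper edge of that span, within a point of its end. Cut in two at their median reaction energy, -5.2 kcal/mol, these steps part so: the more downhill half has its saddle points at a median of 50%, the other half at 52%: in this class the bonds have come less far at the saddle points of the more downhill steps; this step is of the less downhill half. Three classes, computed alike and ordered by their median reaction energies, each with that median and, behind it, the median of how far the bonds have come at its saddle points: 151 steps of the kind a 1,3-dipolar cycloaddition of a nitrile imine to an alkyne: -107.7 kcal/mol, 15%; 90 steps of the kind a [3,3]-sigmatropic rearrangement of an allylic imidate to an amide (the Overman type): -19.1 kcal/mol, 45%; this step's own class, 108 steps: -5.2 kcal/mol, 51%. Within 2 points of the median of this step's class: there lie eight of ten or more of its steps, and so much a next step of the class has to allow for; less far the more downhill that next step is. On the same geometries the more reliable ωB97M-V/def2-TZVP gives this step a barrier of 35.7 kcal/mol and a reaction energy of +2.6 kcal/mol. Whether the step is uphill or downhill therefore depends on the level. At ωB97M-V/def2-TZVP the median reaction energy for this step's class would be about 0 kcal/mol in place of -5.2 kcal/mol.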